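The bonds to be made and broken are labelled on the atoms of the reaction as drawn: `CCOc1cccc([C:6]#[N+:2][S-:5])c1.C[CH:3]=[CH2:4]>>CCOc1cccc([C:6]2=[N:2][S:5][C@H:3](C)[CH2:4]2)c1`. The step drawn here, read from left to right, is a 1,3-dipolar cycloaddition of a nitrile sulfide to an alkene. Two new single bonds are required, C6-C4 and S5-C3, and the drawing severs no connection between atoms. The left side holds two molecules. In the nitrile sulfide `CCOc1cccc([C:6]#[N+:2][S-:5])c1`, C6 is triple-bonded to N2, which carries a formal positive charge, and S5, bonded to N2, carries a formal negative charge. C6 also bears a benzene ring, with an ethoxy group meta to the point of attachment. The alkene `[CH2:4]=[CH:3]C` is propene: C3 bears a methyl group and one hydrogen, C4 is the methylene end, and the two are joined by a double bond. The right side holds one molecule, `CCOc1cccc([C:6]2=[N:2][S:5][C@H:3](C)[CH2:4]2)c1`, with no formal charges. Its five-membered ring consists of C6, N2, S5, C3 and C4, a dihydroisothiazole. C6-C4 links the aryl-bearing carbon to the methylene end of the alkene, and S5-C3 links sulfur to the methyl-bearing carbon. C4-C3 drops to a single bond. C6-N2, triple on the left, is drawn double on the right. C4 is now a ring methylene. C3 has the methyl group, one hydrogen, C4 and S5 as its four neighbours, and it is drawn as a stereocentre of one defined configuration. The energies are electronic, in the gas phase; a reaction energy is the difference between the separate, relaxed molecules of the two sides; both levels are run on one set of geometries, from B3LYP-D3(BJ)/def2-SVP. At M06-2X/def2-TZVP this step's reaction energy is -45.9 kcal/mol; at ωB97M-V/def2-TZVP it is -51.7 kcal/mol; that is a shift of -5.8 kcal/mol. Among the 792 steps counted for this class, the shift has its median at -6.0 kcal/mol; -6.6 kcal/mol to -5.3 kcal/mol holds eight of ten; among those counted, this step lies inside that span. For a further step in this class, take 6.0 kcal/mol off its reaction energy at M06-2X/def2-TZVP to estimate the one at ωB97M-V/def2-TZVP, give or take 0.7 kcal/mol, that span's farthest reach from its median; such a margin covers the move from one level to the other and says nothing of the error left at the second. This step by the rule: -45.9 kcal/mol less 6.0 kcal/mol comes to -51.9 kcal/mol; the value computed at ωB97M-V/def2-TZVP is -51.7 kcal/mol; the difference, 0.2 kcal/mol, is inside the margin.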